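`[H]/[N:1]=[C:4](/[CH:9]=[C:2](C)C)[NH:3]C`

What has to happen to the bonds? N3-C2 forms and N3-C4 breaks. The methylamino nitrogen N3 leaves the amidine carbon C4 and ends on C2, the alkene carbon that bears two methyl groups. The reactant is `[H]/[N:1]=[C:4](/[CH:9]=[C:2](C)C)[NH:3]C`, the product `C[C:2](C)([CH:9]=[C:4]=[NH:1])[NH:3]C`. Between the two ends lies C9, joined to both C4 and C2. As drawn, C2-C9 drops to a single bond and C4-C9 rises to a double bond. In the product C4 carries two double bonds, one to C9 and one to N1, while C2 has become a carbon with four single bonds.

What does the saddle point look like? Four of the five labelled atoms form a ring there, and one bond that changes only in its computed order, C4-N1, lies outside that ring. The saddle point and the minima on both sides of it were optimised at B3LYP-D3(BJ)/def2-SVP in the gas phase. Every other level named below is a single point on those same structures.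

What must be fixed before any energy is quoted? The convention, stated once: unless something else is named, an energy here is an electronic energy at B3LYP-D3(BJ)/def2-SVP in the gas phase, and a barrier is counted from the minimum at the reactant end of the path.

Now the sceptic's questions. How high is the climb for moving N3 across this small ring? How does the number depend on the level that is named with it? What becomes of the barrier when the dispersion term is left out, and what when both the functional and the basis set are exchanged? A barrier always belongs to some level, and a reader needs to know what a change of level does to it.

The shift comes before the barriers. On the step to the triple-zeta level the calculation finds that, in electronic energy in the gas phase, the change from B3LYP-D3(BJ)/def2-SVP to ωB97M-V/def2-TZVP//B3LYP-D3(BJ)/def2-SVP moves the barrier, counted from the minimum at the reactant end of the path, by 0.3 kcal/mol, which counts as about the same.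

Then the barriers themselves, level by level: on the geometries optimised at B3LYP-D3(BJ)/def2-SVP, the saddle point's and those of the minima on both sides, the barrier in electronic energy above the minimum at the reactant end of the path in the gas phase comes to 59.8 kcal/mol at B3LYP-D3(BJ)/def2-SVP, 60.8 kcal/mol at B3LYP/def2-SVP and 59.5 kcal/mol at ωB97M-V/def2-TZVP.

What of the two ends of the path? At the geometry's own level the step has a 20.2 kcal/mol reaction energy in electronic energy between the minima at the two ends of the path at B3LYP-D3(BJ)/def2-SVP in the gas phase. With the dispersion term removed, the same minima give a 20.8 kcal/mol reaction energy in electronic energy between the minima at the two ends of the path at B3LYP/def2-SVP//B3LYP-D3(BJ)/def2-SVP in the gas phase. The remaining single points yield a 17.7 kcal/mol reaction energy in electronic energy between the minima at the two ends of the path at ωB97M-V/def2-TZVP//B3LYP-D3(BJ)/def2-SVP in the gas phase.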